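`C[Si](C)(C)[N:2]=[N+:5]=[N-:3].C[C:9]#[CH:1]>>C[Si](C)(C)[n:2]1[n:5][n:3][c:9](C)[cH:1]1`

`C[Si](C)(C)[N:2]=[N+:5]=[N-:3].COC[C:9]#[CH:1]>>COC[c:9]1[n:3][n:5][n:2]([Si](C)(C)C)[cH:1]1`

Read from left to right, both reactions drawn here are of one class: each is a 1,3-dipolar cycloaddition of an azide to an alkyne.

The single change between the two structures is the group on C9 of the alkyne: a methyl group in the methyl member, a methoxymethyl group in the methoxymethyl member, where a methylene carbon on C9 is joined through oxygen to a methyl group. C9 is itself a reacting atom and gains a bond, and the changed group sits directly on it. In each member the alkyne is terminal: C1 carries a hydrogen atom, and C1-C9 is the triple bond. The azide is the same molecule in both, trimethylsilyl azide, whose silicon atom bears three methyl groups and N2; the chain runs from N2 through N5, with a formal positive charge, to N3, with a formal negative charge. Two bonds form in each member, N2-C1 and N3-C9. No bond breaks: C1-C9 stays as a ring bond, as do N2-N5 and N5-N3. Each product is a triazole, a ring of five atoms running N2, N5, N3, C9, C1. The trimethylsilyl group stands on N2, the hydrogen atom on C1, and the group of the member on C9.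

No lower barrier is named where the two lie within 1.0 kcal/mol; the barriers are given in electronic energy, in the gas phase; both levels use one set of geometries, optimised at B3LYP-D3(BJ)/def2-SVP; either member's barrier starts from the separated molecules. At M06-2X/def2-TZVP, the methyl member has a barrier of 25.7 kcal/mol and the methoxymethyl member one of 23.0 kcal/mol: the methoxymethyl member has the lower barrier, by 2.7 kcal/mol. The barriers at ωB97M-V/def2-TZVP are 23.2 kcal/mol for the methyl member and 20.4 kcal/mol for the methoxymethyl member, a gap of 2.8 kcal/mol with the methoxymethyl member as the lower. The change from M06-2X/def2-TZVP to ωB97M-V/def2-TZVP moves the methyl member's barrier by -2.5 kcal/mol and the methoxymethyl member's by -2.6 kcal/mol; the gap between the two, counted as the methoxymethyl member's barrier less the methyl member's, changes from -2.7 kcal/mol to -2.8 kcal/mol, by 0.1 kcal/mol. With 420 pairs of 327 reactions of this class counted, barriers move by 2.6 kcal/mol in the median, gaps by 0.1 kcal/mol, each taken without its sign; in eight of ten pairs the gap moves by 0.3 kcal/mol at most; among the 229 pairs with a called gap at M06-2X/def2-TZVP the order is the same at ωB97M-V/def2-TZVP for 217, the other way round for none and too close to call for 12; the count takes in this pair too. For a further pair of this class, the gap at M06-2X/def2-TZVP stands for the gap at ωB97M-V/def2-TZVP, give or take 0.3 kcal/mol in eight cases of ten; against a gap's 0.1 kcal/mol, a barrier's own median move is 2.6 kcal/mol: twice as much or more; how true either level is lies outside these numbers. With 0.1 kcal/mol, the move of this pair's gap lies within the allowance of 0.3 kcal/mol; the order of the two holds, with the methoxymethyl member the lower at M06-2X/def2-TZVP as at ωB97M-V/def2-TZVP.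

How often such an estimate holds was counted on some computed cases of the class; for further cases it may hold less often.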